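Small ring, two ways apart; notes so I can rebuild this later. The molecule is `C[C@@:7]1(c2cc(F)cc(F)c2)[CH2:3][C:5](=O)[O:8]1`. The ring has four atoms. C7 carries a methyl group and a difluorophenyl group, and it is tied into the ring through C3 and O8. C3 is a plain methylene between C7 and C5. C5 is the carbonyl carbon, with its own exocyclic oxygen, and it closes the ring through O8. The ring reads C7, C3, C5, O8 and back to C7, with the aryl-bearing carbon opposite the carbonyl carbon.

There are two ways to cut this ring into two fragments, each through a pair of opposite bonds. One cut: `C[C@@:7]1(c2cc(F)cc(F)c2)[CH2:3][C:5](=O)[O:8]1>>C[C:7](c1cc(F)cc(F)c1)=[CH2:3].O=[C:5]=[O:8]`. C3-C5 breaks and C7-O8 breaks; then C3-C7 rises to a double bond and O8-C5 rises to a double bond. Out come the alkene `C=C(C)c1cc(F)cc(F)c1` and carbon dioxide, `O=C=O`. This is the loss of carbon dioxide path. The other cut: `C[C@:7]1(c2cc(F)cc(F)c2)[CH2:3][C:5](=O)[O:8]1>>C[C:7](c1cc(F)cc(F)c1)=[O:8].O=[C:5]=[CH2:3]`. The reactant is drawn here as the mirror image of the one above, but either enantiomer can take either path. C3-C7 breaks and O8-C5 breaks; then C3-C5 rises to a double bond and C7-O8 rises to a double bond. Out come the ketone `CC(=O)c1cc(F)cc(F)c1` and the ketene `C=C=O`. This is the loss of a ketene path.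

Common ground: each path involves all four ring bonds, and the exocyclic oxygen stays on C5 throughout. The difference: the two bonds that survive one path are the two that break on the other. On the carbon dioxide path, C5 leaves with both oxygens and C3 stays with C7. On the ketene path, O8 stays with C7 and C5 leaves with C3.

Open questions. How far have the breaking bonds come at each transition state, and which of each pair has come further? How high is each barrier? How do the charges on the four ring atoms compare between the two transition states?

A note to self: the bond orders are of Wiberg's kind, in the IAO basis and the charges are IAO charges, at B3LYP-D3(BJ)/def2-SVP.

Carbon dioxide path, with C3-C5 and C7-O8 as the pair to watch. On average the two breaking bonds stand at 58% of their change in bond order at the transition state of the loss of carbon dioxide path, and C7-O8 is further along than C3-C5 at the transition state of the loss of carbon dioxide path.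

Ketene path, with C3-C7 and O8-C5 as the pair to watch. On average the two breaking bonds stand at 57% of their change in bond order at the transition state of the loss of a ketene path. Taking the pair one by one, at the transition state of the loss of a ketene path, C3-C7 is further along than O8-C5.

How evenly does each pair move? The synchronicity at the transition state of the loss of a ketene path, 0.77, is larger than that at the transition state of the loss of carbon dioxide path, 0.55. And where on the way does each saddle point sit? The transition state is central in both paths.

Now energy. What follows is electronic energy at ωB97M-V/def2-TZVP on geometries from B3LYP-D3(BJ)/def2-SVP in the gas phase wherever nothing else is named, with each barrier counted from the reactant at its lowest located minimum. Start with the products, each pair of fragments set against the ring. The reaction energy in electronic energy between the separate, relaxed molecules of the two sides at ωB97M-V/def2-TZVP//B3LYP-D3(BJ)/def2-SVP in the gas phase on the loss of a ketene path, 27.1 kcal/mol, is higher than that on the loss of carbon dioxide path, -7.6 kcal/mol.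

How high are the two barriers from the common zero? From the loss of carbon dioxide path to the loss of a ketene path the barrier in electronic energy above the reactant at its lowest located minimum at ωB97M-V/def2-TZVP//B3LYP-D3(BJ)/def2-SVP in the gas phase goes up by 15.7 kcal/mol, from 39.3 kcal/mol to 55.0 kcal/mol. The loss of carbon dioxide path is favoured over the loss of a ketene path, of the paths computed. Worth keeping beside it: the barrier in electronic energy above the reactant at its lowest located minimum at B3LYP-D3(BJ)/def2-SVP in the gas phase on the loss of carbon dioxide path, 32.5 kcal/mol, is lower than that on the loss of a ketene path, 48.2 kcal/mol.

Now the four ring atoms at the two saddle points, one at a time. For O8, the charge on O8 at the transition state of the loss of a ketene path, -0.38 e, is more positive than that at the transition state of the loss of carbon dioxide path, -0.54 e. At C5, the carbonyl carbon, the charge on C5 at the transition state of the loss of carbon dioxide path, 0.56 e, is more positive than that at the transition state of the loss of a ketene path, 0.46 e. On C7, the carbon with the methyl and aryl groups, the charge on C7 at the transition state of the loss of a ketene path, 0.36 e, is more positive than that at the transition state of the loss of carbon dioxide path, 0.24 e. That leaves the methylene carbon: the charge on C3 at the transition state of the loss of carbon dioxide path, -0.37 e, is more positive than that at the transition state of the loss of a ketene path, -0.45 e.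

Does the barrier go along with the charge on C3 at the transition state?

In this pair the lower barrier in electronic energy above the reactant at its lowest located minimum at ωB97M-V/def2-TZVP//B3LYP-D3(BJ)/def2-SVP in the gas phase goes with the less negative charge on C3 at the transition state.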